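Which groups sit on the reacting atoms? The step is drawn as `NC(O)[N:8]=[C:9]=O.C[CH3:6]>>C[CH2:6][C:9](=O)[NH:8]C(N)O`. `NC(O)[N:8]=[C:9]=O` is an isocyanate: C9 stands between N8 and a terminal oxygen, with a double bond to each, and N8 also bears a carbon that carries an amino group, a hydroxy group and a hydrogen. `C[CH3:6]` is ethane: C6 bears H6 and two other hydrogens and is joined to a methyl group. A carbon-carbon bond forms, a hydrogen-nitrogen bond forms, a carbon-hydrogen bond breaks and a carbon-nitrogen double bond becomes a single bond: this pattern the step shares with the other members of its class, steps that start from two molecules, all from a public data set, all recomputed at one level. Membership goes by the changing bonds and by which of them share an atom, not by what else the molecules bear; the largest member has 10 non-hydrogen atoms.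

Which bonds change between the named atoms? Four atoms take part: C6, H6, N8 and C9. The C6-H6 bond breaks, and the N8-H6 bond forms on the nitrogen of the isocyanate. The C6-C9 bond forms between the ethane carbon and the isocyanate carbon. N8-C9 drops to a single bond. At the saddle point these reacting atoms form a ring of four atoms.

What is new in the product? `C[CH2:6][C:9](=O)[NH:8]C(N)O` is an amide. C9 is now its carbonyl carbon and bears an ethyl group, attached through C6. N8 now bears a hydrogen, the former H6, as the amide nitrogen.

Measured from the separated molecules, the two barriers share one level, B3LYP-D3(BJ)/def2-SVP, which also gave geometries and harmonic frequencies; each gas counts as ideal, 1 atm, 298.15 K; in this class two molecules meet at the saddle point. A Gibbs free energy of activation adds to the electronic barrier the changes in zero-point energy, thermal enthalpy and, times minus the temperature, entropy. This step has an electronic barrier of 65.6 kcal/mol; in free energy it stands at 74.3 kcal/mol: a correction of +8.7 kcal/mol. The entropy term alone comes to +11.5 kcal/mol: at the saddle point two molecules move as one unit, and free motion has turned into vibration. In the 75 steps counted for this class the median correction is +9.0 kcal/mol, four in five from +7.4 kcal/mol to +11.2 kcal/mol; this step's correction lies inside that range. For a further step of the class: its electronic barrier plus 9.0 kcal/mol, margin 2.2 kcal/mol: enough in at least four of five counted steps. On this step the rule predicts 74.6 kcal/mol, the calculation finds 74.3 kcal/mol, 0.3 kcal/mol away, inside the margin.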